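`C/[CH:9]=[N+:3](/C)[O-:1].C[C:5]([N+](=O)[O-])=[CH2:8]>>C[C@@H:9]1[N:3](C)[O:1][C@@:5](C)([N+](=O)[O-])[CH2:8]1`

`C=C/[CH:9]=[N+:3](/C)[O-:1].C[C:5]([N+](=O)[O-])=[CH2:8]>>C=C[C@H:9]1[N:3](C)[O:1][C@:5](C)([N+](=O)[O-])[CH2:8]1`

Each of the two reactions drawn here, read from left to right, is a 1,3-dipolar cycloaddition of a nitrone to an alkene.

Between the two drawings one thing changes: the group on C9 of the nitrone is a methyl group in the methyl member and a vinyl group in the vinyl member. That group sits directly on a reacting atom: C9 gains a new bond in the reaction. The rest of the nitrone is the same in both members, with C9 double-bonded to N3, a positive charge on N3, which also carries a methyl group, and a negative charge on O1. The alkene is also the same in both members: C8 is a bare methylene carbon, and C5, the carbon double-bonded to it, bears a methyl group and a nitro group.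

Two bonds form, C9-C8 and O1-C5, and no bond breaks as drawn. C9-N3 drops to a single bond, and C8-C5 drops to a single bond. The charges on N3 and O1 are gone in the products. Each product is a saturated five-membered ring of O1, N3, C9, C8 and C5. The methyl group stays on N3, and the methyl and nitro groups stay on C5. C9 keeps its methyl or vinyl group, and the double bond of the vinyl group stands outside the ring, untouched as drawn.

All barriers here are electronic energies in the gas phase; gaps of 1.0 kcal/mol or less are left uncalled; no structure is optimised anew for either level: the geometries are those of B3LYP-D3(BJ)/def2-SVP; for either member a barrier is the height above the separated molecules. The methyl member's barrier stands at 9.8 kcal/mol and the vinyl member's at 11.0 kcal/mol at M06-2X/def2-TZVP: the two lie 1.2 kcal/mol apart, and the methyl member has the lower barrier. At ωB97M-V/def2-TZVP one finds a barrier of 9.3 kcal/mol for the methyl member and of 9.8 kcal/mol for the vinyl member; with 0.5 kcal/mol between the two, the barriers are too close to call. Between M06-2X/def2-TZVP and ωB97M-V/def2-TZVP the two barriers move by -0.5 kcal/mol (the methyl member) and -1.2 kcal/mol (the vinyl member); taken as the vinyl member's barrier less the methyl member's, the gap is +1.2 kcal/mol at M06-2X/def2-TZVP and +0.5 kcal/mol at ωB97M-V/def2-TZVP, a move of 0.7 kcal/mol. For the 268 pairs counted in this class, which 330 reactions make up, the median size of a barrier's move is 0.7 kcal/mol, that of a gap's move 0.2 kcal/mol; 0.5 kcal/mol or less is the move of eight gaps in ten; counted over the 170 pairs whose gap is called at M06-2X/def2-TZVP: the same order at ωB97M-V/def2-TZVP in 159, the other order in none, too close to call in 11; this pair is one of those counted. When a further pair of the class is taken up, what the gap is at M06-2X/def2-TZVP serves as the estimate at ωB97M-V/def2-TZVP, and eight of ten stay within 0.5 kcal/mol of that; the barriers themselves move at least twice as far: 0.7 kcal/mol in the median against 0.2 kcal/mol; none of these numbers says how accurate either level is. The gap of this pair moves by 0.7 kcal/mol, which lies beyond the 0.5 kcal/mol that covers eight cases of ten; and the order that is called at M06-2X/def2-TZVP cannot be called at ωB97M-V/def2-TZVP.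

How often such an estimate holds was counted on some computed cases of the class; for further cases it may hold less often.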